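I look at the drawing first: `Fc1cccc(-c2cnc[c:1]([N:9]=[N+:4]=[N-:5])[n:6]2)c1>>Fc1cccc(-c2cnc[c:1]3[n:9][n:4][n:5][n:6]23)c1`. The azide group sits on C1 of a pyrazine ring. N6 is the ring nitrogen bonded to C1. The carbon on the other side of N6 bears the fluorophenyl group. N9 is the azide nitrogen bonded to C1, and N5 is the free end of the chain. One bond forms: N6-N5. The product carries a five-membered ring fused to the pyrazine ring.

The step drawn here, read from left to right, is an azide-tetrazole ring closure.

Before any number, I retell what a blind forecaster made of these structures. The forecaster reasoned that the lone pair on N6 and the azide pi system would already be aligned. It expected the azide to bend on the way up, with little bond breaking and some lost delocalisation. The forecaster argued that a new sigma bond and a new five-membered ring should favour the tetrazole. It reasoned that the pyrazine ring would be a poor donor at N6 and would weaken the new bond. It expected the ortho hydrogens of the fluorophenyl group to press on N5 and to twist that ring out of conjugation. The forecaster concluded that the closure would run slightly downhill, with azide and tetrazole close in energy.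

Now I need an energy, and I fix the convention: unless something else is named, barriers are counted from the reactant at its lowest located minimum and given in electronic energy, in the gas phase, at ωB97M-V/def2-TZVP//B3LYP-D3(BJ)/def2-SVP. For the climb to the saddle point, the calculation gives a 20.9 kcal/mol barrier in electronic energy above the reactant at its lowest located minimum at ωB97M-V/def2-TZVP//B3LYP-D3(BJ)/def2-SVP in the gas phase.

The blind forecast of 22.0 kcal/mol for the barrier in electronic energy above the reactant at its lowest located minimum at ωB97M-V/def2-TZVP//B3LYP-D3(BJ)/def2-SVP in the gas phase turned out 1.1 kcal/mol too high, which counts as a hit.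

Now I ask where the count starts. I move the zero to the end of the path, and I get a 20.8 kcal/mol barrier in electronic energy above the minimum at the reactant end of the path at ωB97M-V/def2-TZVP//B3LYP-D3(BJ)/def2-SVP in the gas phase.

Next I vary the level of theory, and with the saddle point and the minima on both sides kept as optimised at B3LYP-D3(BJ)/def2-SVP, the barrier in electronic energy above the reactant at its lowest located minimum in the gas phase comes to 21.7 kcal/mol at B3LYP-D3(BJ)/def2-SVP, 18.3 kcal/mol at B3LYP-D3(BJ)/6-31G(d), 21.9 kcal/mol at PBE0-D3(BJ)/def2-SVP, 20.5 kcal/mol at PBE0-D3(BJ)/def2-TZVP and 20.9 kcal/mol at ωB97M-V/def2-TZVP. I check the shifts one by one. From B3LYP-D3(BJ)/def2-SVP to B3LYP-D3(BJ)/6-31G(d)//B3LYP-D3(BJ)/def2-SVP the barrier, counted from the reactant at its lowest located minimum, falls by 3.4 kcal/mol; both barriers are in electronic energy in the gas phase. Then comes the next pair: from B3LYP-D3(BJ)/def2-SVP to PBE0-D3(BJ)/def2-SVP//B3LYP-D3(BJ)/def2-SVP the barrier, counted from the reactant at its lowest located minimum, moves by 0.2 kcal/mol: the two values count as about the same; both barriers are in electronic energy in the gas phase. I take the last one: from B3LYP-D3(BJ)/def2-SVP to PBE0-D3(BJ)/def2-TZVP//B3LYP-D3(BJ)/def2-SVP the barrier, counted from the reactant at its lowest located minimum, falls by 1.2 kcal/mol; both barriers are in electronic energy in the gas phase.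

The medium comes last, with two solvents and two models each. I begin with the first solvent: at B3LYP-D3(BJ)/def2-SVP, in electronic energy, a conductor-like polarizable continuum model of acetonitrile in place of the gas phase moves the barrier, counted from the reactant at its lowest located minimum, by 0.8 kcal/mol: the two values count as about the same. I switch the model: at B3LYP-D3(BJ)/def2-SVP, in electronic energy, the SMD (solvation model based on density) continuum model of acetonitrile in place of the gas phase lowers the barrier, counted from the reactant at its lowest located minimum, by 1.7 kcal/mol. I turn to the second solvent: at B3LYP-D3(BJ)/def2-SVP, in electronic energy, a conductor-like polarizable continuum model of toluene in place of the gas phase moves the barrier, counted from the reactant at its lowest located minimum, by 0.5 kcal/mol: the two values count as about the same. I switch the model once more: at B3LYP-D3(BJ)/def2-SVP, in electronic energy, the SMD (solvation model based on density) continuum model of toluene in place of the gas phase lowers the barrier, counted from the reactant at its lowest located minimum, by 1.1 kcal/mol.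

Where does the step lead? The path ends with a -1.4 kcal/mol reaction energy in electronic energy between the minima at the two ends of the path at ωB97M-V/def2-TZVP//B3LYP-D3(BJ)/def2-SVP in the gas phase. I also note a -1.3 kcal/mol reaction energy in electronic energy between the reactant and the product, each at its lowest located minimum at ωB97M-V/def2-TZVP//B3LYP-D3(BJ)/def2-SVP in the gas phase. I add a 4.6 kcal/mol reaction energy in electronic energy between the minima at the two ends of the path at B3LYP-D3(BJ)/def2-SVP in the gas phase.

The blind forecast of -3.0 kcal/mol for the reaction energy in electronic energy between the reactant and the product, each at its lowest located minimum at ωB97M-V/def2-TZVP//B3LYP-D3(BJ)/def2-SVP in the gas phase turned out 1.7 kcal/mol too low, which counts as a hit.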